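`C1CC1[N+:8](=[CH2:3])[O-:5].N#Cc1cccc([C:6]#[CH:4])c1`

Bonds to make: C3-C4 and O5-C6, in `C1CC1[N+:8](=[CH2:3])[O-:5].N#Cc1cccc([C:6]#[CH:4])c1>>N#Cc1cccc([C:6]2=[CH:4][CH2:3][N:8](C3CC3)[O:5]2)c1`. C3-N8 drops to a single bond and C4-C6 drops to a double bond. As drawn, from left to right, this step is a 1,3-dipolar cycloaddition of a nitrone to an alkyne.

Read the left side atom by atom. In `[CH2:3]=[N+:8]([O-:5])C1CC1`, N8 carries the formal plus charge; it is double-bonded to the methylene carbon C3 and single-bonded to O5, which carries the formal minus charge. The third substituent on N8 is a cyclopropyl ring. In `[CH:4]#[C:6]c1cccc(C#N)c1`, the triple bond is terminal: C4 bears the hydrogen, C6 bears the benzene ring, and that ring has a cyano group meta to C6. So C3 bonds to the hydrogen-bearing carbon C4, and O5 bonds to the aryl-bearing carbon C6.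

On the right, the new ring holds five atoms: O5, C6, C4, C3 and N8. C4-C6 is its one double bond. N8 now has three single bonds, to O5, C3 and the cyclopropyl ring, and the formal charges are gone. The cyano group and the cyclopropyl ring are drawn the same on both sides. What the structures leave open is the path between the two sides.

Conventions for the numbers: unless something else is named, an energy here is an electronic energy at B3LYP-D3(BJ)/def2-SVP in the gas phase and a barrier is counted from the complex of the two partners. By bond order is meant the Wiberg bond order in the IAO basis, by charge the IAO charge.

Start with the atom pairs of C3-C4 and O5-C6: 4% into the stretch of the path in which the bonds change, the electronic energy at B3LYP-D3(BJ)/def2-SVP in the gas phase stands at 6.4 kcal/mol above the complex of the two partners; C3-C4 is 2.60 Å long (bond order 0.07), O5-C6 is 2.58 Å long (0.05).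

Where does the transition state lie? The transition state comes at 35% of the stretch of the path in which the bonds change.

How high is that point? The calculation has a barrier that comes to 13.6 kcal/mol above the complex of the two partners, in electronic energy at B3LYP-D3(BJ)/def2-SVP in the gas phase. Beside it stands a barrier that comes to 17.5 kcal/mol above the complex of the two partners, in electronic energy at ωB97M-V/def2-TZVP//B3LYP-D3(BJ)/def2-SVP in the gas phase.

Which of C3-C4 and O5-C6 has come further at that point? At the transition state, O5-C6 is less advanced than C3-C4.

How far along are the two forming bonds by bond order? The two forming bonds have made 31% of their change in bond order at the transition state, on average: by that measure (under 40% early, over 60% late) it is early; where it lies on the way, in per cent of the stretch, is another measure. The path has a single stage.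

Now C3-C4 and O5-C6 once more: 49% into the stretch of the path in which the bonds change, the electronic energy at B3LYP-D3(BJ)/def2-SVP in the gas phase stands at 9.6 kcal/mol above the complex of the two partners; C3-C4 is 1.82 Å long (bond order 0.68), O5-C6 is 2.22 Å long (0.35). At 49% of that stretch the path is not yet at its end: the energy there lies 50.6 kcal/mol above the minimum at the product end of the path. For the step as a whole, the calculation gives a reaction energy that comes to -41.0 kcal/mol between the minima at the two ends of the path, in electronic energy at B3LYP-D3(BJ)/def2-SVP in the gas phase.

Do C3-C4 and O5-C6 change together, or one after the other? Along the path C3-C4 changes before O5-C6.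

At what point of the stretch is each of the two halfway? C3-C4 is half changed at 40% of the stretch of the path in which the bonds change, and O5-C6 is half changed at 66% of that stretch.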